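The bonds to be made and broken are named by the atom labels of `C[C:1]#[N+:8][N-:6]/[C:2](C)=[N:5]/c1cccc(F)c1>>C[c:1]1[n:8][n:6][c:2](C)[n:5]1-c1cccc(F)c1`. The step drawn here, read from left to right, is a ring closure of an N-imidoyl nitrile imine to a 4H-1,2,4-triazole. C1-N5 is the one bond that forms, and no bond breaks. The reactant is an open chain. C1 bears a methyl group and is triply bonded to N8, which carries the formal positive charge. N8 is singly bonded to N6, which carries the formal negative charge. N6 is singly bonded to C2, and C2 bears another methyl group and is doubly bonded to N5. N5 bears a meta-fluorophenyl group. C1 and N5 are the two ends of the chain that join. The product holds a new five-membered ring of C1, N8, N6, C2 and N5, and it carries no formal charges. Written with localized bonds, the former triple bond C1-N8 is a double bond, N6-C2 rises to a double bond and C2-N5 drops to a single bond. N5 now bears C1, C2 and the aryl ring, each by a single bond. Geometries from B3LYP-D3(BJ)/def2-SVP; on them electronic energies in the gas phase, barriers from the reactant at its lowest located minimum. The barrier of this step: 6.6 kcal/mol at B3LYP/def2-SVP; 5.2 kcal/mol at B3LYP-D3(BJ)/def2-SVP; the move, -1.4 kcal/mol. In its class 65 steps are computed alike, median move -1.5 kcal/mol; the middle eight tenths reach from -1.7 kcal/mol to -1.1 kcal/mol: this step lies inside that span. On a next step computed alike the B3LYP/def2-SVP barrier and the class's median together estimate the barrier that B3LYP-D3(BJ)/def2-SVP would give, allowance 0.4 kcal/mol: it held in eight of ten or more of these steps. If nothing is added, this step's barrier at B3LYP/def2-SVP is 1.4 kcal/mol off the one at B3LYP-D3(BJ)/def2-SVP; the class's median added gives a sum of 5.1 kcal/mol, 0.1 kcal/mol away: within the allowance. This step is one of the 65 steps counted.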